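Take the step as drawn: `C/[C:1](N)=[C:2](/N)[CH2:7][CH:8]=O>>C[C@:1](N)([CH:8]=O)[C:2](N)=[CH2:7]`. On the left, C1 carries a methyl group and an amino group, C2 carries the second amino group, and a double bond joins the two carbons. C2 also holds C7, a methylene carbon, and C7 holds C8, the carbon of an aldehyde group. On the right, C8 is bonded to C1, and C7 has become a methylene end. C1 now bears four different groups. So the aldehyde group has moved across from C7 to C1. C1-C8 forms, C7-C8 breaks, C7-C2 rises to a double bond and C2-C1 drops to a single bond. At the saddle point, the reacting atoms C1, C2, C7 and C8 form a ring of four atoms.

Two questions are open for anyone planning around this shift. How high is the barrier, and what is the reaction energy? And how far do those numbers differ from one level of theory to another?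

The saddle point and the minima on both sides were optimised at B3LYP-D3(BJ)/def2-SVP, and each other level here is a single point on those geometries. Unless something else is named, an energy here is an electronic energy at B3LYP-D3(BJ)/def2-SVP in the gas phase, and a barrier is counted from the minimum at the reactant end of the path. Start with the level that produced the geometries. For the move of the aldehyde group, the calculation gives a 44.2 kcal/mol barrier in electronic energy above the minimum at the reactant end of the path at B3LYP-D3(BJ)/def2-SVP in the gas phase. The same step has a 3.3 kcal/mol reaction energy in electronic energy between the minima at the two ends of the path at B3LYP-D3(BJ)/def2-SVP in the gas phase.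

The next level keeps the basis set of the geometries and drops the dispersion correction. Here the aldehyde shift comes with a 44.7 kcal/mol barrier in electronic energy above the minimum at the reactant end of the path at B3LYP/def2-SVP//B3LYP-D3(BJ)/def2-SVP in the gas phase. The step then carries a 4.4 kcal/mol reaction energy in electronic energy between the minima at the two ends of the path at B3LYP/def2-SVP//B3LYP-D3(BJ)/def2-SVP in the gas phase. Going from B3LYP-D3(BJ)/def2-SVP to B3LYP/def2-SVP//B3LYP-D3(BJ)/def2-SVP, in electronic energy in the gas phase, moves the barrier, counted from the minimum at the reactant end of the path, by 0.5 kcal/mol, which counts as about the same.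

Two levels remain, and they share one basis set. The saddle point now stands at a 44.8 kcal/mol barrier in electronic energy above the minimum at the reactant end of the path at M06-2X/def2-TZVP//B3LYP-D3(BJ)/def2-SVP in the gas phase. The two ends of the step are separated by a 2.9 kcal/mol reaction energy in electronic energy between the minima at the two ends of the path at M06-2X/def2-TZVP//B3LYP-D3(BJ)/def2-SVP in the gas phase. Going from B3LYP-D3(BJ)/def2-SVP to M06-2X/def2-TZVP//B3LYP-D3(BJ)/def2-SVP, in electronic energy in the gas phase, moves the barrier, counted from the minimum at the reactant end of the path, by 0.5 kcal/mol, which counts as about the same.

On the same saddle point, the computed result is a 44.9 kcal/mol barrier in electronic energy above the minimum at the reactant end of the path at ωB97M-V/def2-TZVP//B3LYP-D3(BJ)/def2-SVP in the gas phase. For the step from end to end there is a 2.5 kcal/mol reaction energy in electronic energy between the minima at the two ends of the path at ωB97M-V/def2-TZVP//B3LYP-D3(BJ)/def2-SVP in the gas phase. Going from B3LYP-D3(BJ)/def2-SVP to ωB97M-V/def2-TZVP//B3LYP-D3(BJ)/def2-SVP, in electronic energy in the gas phase, moves the barrier, counted from the minimum at the reactant end of the path, by 0.6 kcal/mol, which counts as about the same.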